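In the step `C[Si](C)(C)[N:3]=[N+:6]=[N-:5].CS[C:1]#[CH:7]>>CS[c:1]1[n:3]([Si](C)(C)C)[n:6][n:5][cH:7]1`, which bonds have to be made and broken between the labelled atoms, and where does this step stand in its class?

As drawn, from left to right, this step is a 1,3-dipolar cycloaddition of an azide to an alkyne.

N3-C1 and N5-C7 are the two bonds to be made: N3-C1 forms between the azide nitrogen that carries silicon and the alkyne carbon that carries sulfur, and N5-C7 forms between the end nitrogen of the azide and the alkyne carbon that carries hydrogen. No bond breaks. The azide is `C[Si](C)(C)[N:3]=[N+:6]=[N-:5]`: a chain of three nitrogens, N3, N6 and N5, with a trimethylsilyl group on N3, a formal positive charge on N6 and a formal negative charge on N5. Its bonds N3-N6 and N6-N5 are drawn double. The alkyne is `CS[C:1]#[CH:7]`: a triple bond joins C1 and C7, a methylthio group stands on C1 and one hydrogen on C7. The product is the triazole `CS[c:1]1[n:3]([Si](C)(C)C)[n:6][n:5][cH:7]1`, a neutral molecule with a ring of five atoms: N3, N6, N5, C7 and C1. N3-N6, N6-N5 and C1-C7 are ring bonds there. The nitrogen with the trimethylsilyl group and the carbon with the methylthio group are neighbours in that ring.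

A reaction energy is the difference between the separate, relaxed molecules of the two sides; electronic energies in the gas phase are used throughout; one set of geometries, optimised at B3LYP-D3(BJ)/def2-SVP, serves both levels. This step's reaction energy is -62.8 kcal/mol at M06-2X/def2-TZVP and -66.3 kcal/mol at ωB97M-V/def2-TZVP: a shift of -3.5 kcal/mol. Over 427 counted steps of this class, the median shift is -3.5 kcal/mol, with eight of ten between -4.5 kcal/mol and -3.1 kcal/mol; among those counted, this step lies inside that span. For a further step of this class, the reaction energy at ωB97M-V/def2-TZVP is estimated as the one at M06-2X/def2-TZVP less 3.5 kcal/mol, give or take 1.0 kcal/mol, as far as that span reaches from the median; such a margin covers the move from one level to the other and says nothing of the error left at the second. On this step -62.8 kcal/mol less 3.5 kcal/mol gives -66.3 kcal/mol, which is the value computed at ωB97M-V/def2-TZVP to the tenth.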